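`CN1[CH2:5][CH:8]=[C:9](c2ccco2)[CH2:4]1`

H5-C5 and C4-H4 have to break and H5-H4 has to form in `CN1[CH2:5][CH:8]=[C:9](c2ccco2)[CH2:4]1>>Cn1[cH:5][cH:8][c:9](-c2ccco2)[cH:4]1.[H][H]`. C5-C8 and C9-C4 gain double-bond character, and C8-C9 drops to a single bond.

The ring of the reactant, `CN1[CH2:5][CH:8]=[C:9](c2ccco2)[CH2:4]1`, has five atoms: the nitrogen, which carries the methyl group, then C5, C8, C9 and C4. C5 and C4 are the two ring carbons bonded to the nitrogen. Each of them carries two hydrogens in the reactant and one in the product, and the hydrogens that leave are H5 on C5 and H4 on C4. C8 and C9 are joined by the double bond of the reactant, and C9 carries the furan ring. That furan ring appears unchanged in the product, `Cn1[cH:5][cH:8][c:9](-c2ccco2)[cH:4]1`, and the methyl group stays on the nitrogen. H5 and H4 start on different carbons, with the nitrogen between these carbons in the ring, and they end bonded to each other. The step drawn here, read from left to right, is a loss of dihydrogen from a five-membered ring (a 1,4-elimination across the ring).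

Three things are open. Where along the path does the transition state lie? Do the bonds change together or one after the other? How high is the climb? Two conventions come ahead of any figure. Charges are IAO charges and bond orders are Wiberg bond orders in the IAO basis. The level is B3LYP-D3(BJ)/def2-SVP in the gas phase and the energies are given in electronic energy, unless something else is named; a barrier is counted from the minimum at the reactant end of the path.

What is there to look at near the start of the stretch in which the bonds change? The atoms to watch are H5 and H4, with the gap between them and their bonds to C5 and C4. In the calculation, at 5% of the stretch of the path in which the bonds change the electronic energy at B3LYP-D3(BJ)/def2-SVP in the gas phase is 21.7 kcal/mol above the minimum at the reactant end of the path, with H5-H4 at 1.66 Å (bond order 0.05), H5-C5 at 1.21 Å (0.84), C4-H4 at 1.18 Å (0.85).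

Where, then, is the summit? The transition state comes at 36% of the stretch of the path in which the bonds change. Judged by how far the bond changes have come, the transition state is central. How do the two carbon-hydrogen bonds compare at that point? H5-C5 and C4-H4 are about equally far along at the transition state.

Do the bonds move one after the other, or as a single event? Along the path the bonds change in one stage. Each of the three bonds can be placed on the path. H5-C5 is half changed at 36% of the stretch of the path in which the bonds change, C4-H4 is half changed at 37% of that stretch, and H5-H4 is half changed at 41% of that stretch. Along the path H5-C5 and C4-H4 change together. Along the path H5-C5 and H5-H4 change together, and along the path C4-H4 and H5-H4 change together.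

How much energy does the summit cost? The climb comes out as a barrier of 45.6 kcal/mol in electronic energy above the minimum at the reactant end of the path at B3LYP-D3(BJ)/def2-SVP in the gas phase. A second figure for the same climb is a barrier of 47.8 kcal/mol in electronic energy above the minimum at the reactant end of the path at ωB97M-V/def2-TZVP//B3LYP-D3(BJ)/def2-SVP in the gas phase.

What is there to see past the summit? H5 and H4 are the atoms to look at again, with the gap between them and what remains of their bonds to C5 and C4. Beyond the summit, at 77% of the stretch of the path in which the bonds change the electronic energy at B3LYP-D3(BJ)/def2-SVP in the gas phase is 25.0 kcal/mol above the minimum at the reactant end of the path, with H5-H4 at 0.78 Å (bond order 0.87), H5-C5 at 1.95 Å (0.08), C4-H4 at 1.92 Å (0.09). The point at 77% of that stretch is not the path's end: its energy stands 22.1 kcal/mol above the minimum at the product end of the path. The calculation gives a 2.9 kcal/mol reaction energy in electronic energy between the minima at the two ends of the path at B3LYP-D3(BJ)/def2-SVP in the gas phase.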